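`c1(ccc2[n:5][c:2](-[c:3]3[cH:7]cc(NC(/C=C/c4ccc(cc4)F)=O)c[c:1]3[F:9])[n:6]([OH:8])c2c1)[N+](=O)[O-]`

The rings come first: a benzene ring bearing a nitro group is fused to an imidazole ring, and C2 of that imidazole ring is bonded directly to C3 of a fluorinated benzene ring. Opposite C3, that fluorinated ring carries an amide nitrogen, and the amide carbonyl leads through a carbon-carbon double bond to a further benzene ring with a fluorine of its own. Here is the whole molecule: `c1(ccc2[n:5][c:2](-[c:3]3[cH:7]cc(NC(/C=C/c4ccc(cc4)F)=O)c[c:1]3[F:9])[n:6]([OH:8])c2c1)[N+](=O)[O-]`

What moves? What happens here is a turn about the bond linking two aromatic rings, by way of the flat form. Keep your eye on the bond C2-C3, with the imidazole side at one end and the fluorinated ring at the other. OrbMol v2 (a neural network potential) provided the energies and geometries. What flanks that bond? Around C2-C3, N5 is bare, N6 bears a hydroxy group, C7 bears a hydrogen and C1 bears a fluorine. And which atoms meet as the rings go through the plane? In the flat form N6 lines up with C7, and N5 with C1.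

The forecaster, given only the drawing and the motion, first weighed conjugation across C2-C3, which pulled the rings toward flatness, and judged that the nitro group and the electron-poor aryl ring strengthened that pull a little. Against it the forecaster set the hydroxyl oxygen O8, pressed in the flat form against H7, with a weak attraction between them offsetting only part of the strain. On the other edge the forecaster saw the lone pair of N5 facing F9, with electron-rich centres repelling each other, though at a fairly comfortable distance. The hydroxyl hydrogen, it seemed, could not help much, as it had to swing away from H7 or lean out of the plane. The forecaster therefore pictured a clearly twisted minimum, with the group on N6 acting like an ortho group while conjugation stopped the twist from going further. Flattening was judged to cost moderate energy, as recovered conjugation repaid part of the strain of both contacts.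

What did the calculation find? The twist about C2-C3 runs from about 45° through 5° at the top to about 50°. On the twist at the start the forecaster said 40°, which is about 5° too narrow. At the top the torsion N6-C2-C3-C1 comes to 175°. C2-C3 is 1.47 Å at all three points, and the angle N6-C2-C3 moves from 122° at the outset to 125° at the top and to 122° at the finish. And the contacts? Where N6 passes C7, the nearest approach is O8···H7 at 2.20 Å. Where N5 passes C1, the nearest approach is N5···F9 at 2.66 Å.

Gas-phase electronic energy is meant, counted from the starting minimum. The calculation returns a barrier of 2.7 kcal/mol. The path was followed from a single initial conformer. And the verdict on that energy? For the barrier the forecast stood at 4.0 kcal/mol, 1.3 kcal/mol too high. The potential approximates ωB97M-V in def2-TZVPD. What of the two ends of the path? End minus start is 0.8 kcal/mol, too little to call one the lower. A second flat form, N6 beside C1, was left out.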